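`C[C@:9]1([C@@H:6](C)[OH:1])O[CH2:4]1`

The three-membered ring of the reactant holds C9, C4 and an oxygen atom. C4 is a methylene group, and C9 carries a methyl group and C6 besides its two ring bonds. C6 in turn bears a second methyl group, a hydrogen and the hydroxyl oxygen O1. The reaction as drawn is `C[C@:9]1([C@@H:6](C)[OH:1])O[CH2:4]1>>C/[C:9](O[CH2:4][OH:1])=[CH:6]\C`. One bond forms and two break: C4-O1 forms, while C9-C4 and C6-O1 break, so the ring opens at its carbon-carbon bond and O1 ends on C4. C9-C6 rises to a double bond. The product keeps the former ring oxygen, now joined to C9 and C4, and C6 keeps its methyl group and its hydrogen.

From these structures the forecaster reasoned that the ring opening would be the natural leading event. The ring oxygen and the methyl group on C9 should assist that cleavage. The forecaster expected C9-C4 to change before C4-O1. The forecaster pictured a constrained shift of oxygen across four centres. O1 leaving C6 with its hydrogen still attached was expected to be an unfavourable event, and the barrier would depend on that motion. The oxygen transfer should trail the ring opening, so the path would run in two stages through a single transition state. The transition state should be central, with bonding changes still to come after the initial cleavage.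

For the path itself, barriers are counted from the minimum at the reactant end of the path; unless something else is named they are given in electronic energy, in the gas phase, at B3LYP-D3(BJ)/def2-SVP. Likewise, bond orders are Wiberg bond orders in the IAO basis and charges are IAO charges.

The atoms to watch are C9 and C4 of the ring, and O1 on C6. 23% into the stretch of the path in which the bonds change, the electronic energy at B3LYP-D3(BJ)/def2-SVP in the gas phase stands at 64.9 kcal/mol above the minimum at the reactant end of the path; C4-O1 is 2.35 Å long (bond order 0.08), C9-C4 is 1.99 Å long (0.67), C6-O1 is 1.45 Å long (0.91).

Where does the transition state lie? The transition state comes at 53% of the stretch of the path in which the bonds change. What do the three bonds look like there? 53% into the stretch of the path in which the bonds change, the electronic energy at B3LYP-D3(BJ)/def2-SVP in the gas phase stands at 77.4 kcal/mol above the minimum at the reactant end of the path; C4-O1 is 2.06 Å long (bond order 0.34), C9-C4 is 2.18 Å long (0.23), C6-O1 is 1.61 Å long (0.69). The blind forecast that the transition state would be central holds: the three forming and breaking bonds have made 47% of their change in bond order at the transition state, on average: by that measure (under 40% early, over 60% late) it is central; where it lies on the way, in per cent of the stretch, is another measure. Now the three bonds against one another. At the transition state, C9-C4 is further along than C4-O1, and at the transition state, C4-O1 and C6-O1 are about equally far along.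

How high is this saddle point? Here the calculation finds a barrier in electronic energy above the minimum at the reactant end of the path at ωB97M-V/def2-TZVP//B3LYP-D3(BJ)/def2-SVP in the gas phase that comes to 83.8 kcal/mol. The geometry's own level gives a barrier in electronic energy above the minimum at the reactant end of the path at B3LYP-D3(BJ)/def2-SVP in the gas phase that comes to 77.4 kcal/mol. The blind forecast of 57.0 kcal/mol for the barrier in electronic energy above the minimum at the reactant end of the path at B3LYP-D3(BJ)/def2-SVP in the gas phase lies 20.4 kcal/mol under the calculated value.

Do the bonds change together or one after the other? The blind forecast that the path would run in two stages does not hold: along the path the bonds change in one stage. Now the sequence. The forecast that C9-C4 would change before C4-O1 along the path holds: along the path C9-C4 changes before C4-O1. Along the path C6-O1 lags behind C9-C4. Each bond has its own mark on the stretch. C9-C4 reaches half of its change at 37% of the stretch of the path in which the bonds change; C4-O1 reaches half of its change at 62% of that stretch; C6-O1 reaches half of its change at 63% of that stretch.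

Next, the atoms to watch are O1, C4 and C6. 73% into the stretch of the path in which the bonds change, the electronic energy at B3LYP-D3(BJ)/def2-SVP in the gas phase stands at 63.6 kcal/mol above the minimum at the reactant end of the path; C4-O1 is 1.85 Å long (bond order 0.68), C9-C4 is 2.20 Å long (0.03), C6-O1 is 1.87 Å long (0.29). The point at 73% of that stretch is not the path's end: its energy stands 73.6 kcal/mol above the minimum at the product end of the path. The whole step has a -10.0 kcal/mol reaction energy in electronic energy between the minima at the two ends of the path at B3LYP-D3(BJ)/def2-SVP in the gas phase.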